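What does it do to this rearrangement when the carbon taking the new carbon-carbon bond carries a chloro group in place of a cyano group?

Start with the drawings. The chloro member begins from `CO[C:6](=[CH2:5])[O:2][CH2:4]/[CH:3]=[CH:7]/Cl` and the cyano member from `CO[C:6](=[CH2:5])[O:2][CH2:4]/[CH:3]=[CH:7]/C#N`. The two differ in nothing else. C6 carries a methoxy group and O2 and is double-bonded to the methylene end C5. O2 carries a three-carbon chain, C4, C3 and C7, with the double bond between C3 and C7. The chloro member's reaction reads `CO[C:6](=[CH2:5])[O:2][CH2:4]/[CH:3]=[CH:7]/Cl>>CO[C:6]([CH2:5][C@H:7](Cl)[CH:3]=[CH2:4])=[O:2]`, and the cyano member's runs the same way.

Reading off the bonds, C5-C7 forms and O2-C4 breaks. C6-O2 rises to a double bond, and so does C4-C3, while C5-C6 and C3-C7 each drop to a single bond. The reacting atoms form a ring of six atoms at the transition state, in each member a boat.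

The varied group stands on C7, an atom that gains a bond. C3 stands between C7 and the O2-C4 bond. That leaves three things to settle. How high is the barrier in each member? Does the change show up only at the bond being made on C7, or at the bond being broken as well? And where does each step end?

I want the barrier before anything else. Unless something else is named, an energy here is an electronic energy at ωB97M-V/def2-TZVP on geometries from B3LYP-D3(BJ)/def2-SVP in the gas phase, and a barrier is counted from the reactant at its lowest located minimum. Going from the cyano member to the chloro member lowers the barrier in electronic energy above the reactant at its lowest located minimum at ωB97M-V/def2-TZVP//B3LYP-D3(BJ)/def2-SVP in the gas phase by 1.2 kcal/mol, from 29.6 kcal/mol to 28.4 kcal/mol.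

A barrier is a single figure for the whole step. What I want next is a look inside each transition state. The bond orders are of Wiberg's kind, in the IAO basis, at B3LYP-D3(BJ)/def2-SVP.

The group stands on C7. The bond to ask about is C5-C7, set against O2-C4, the bond being broken at the other end of the ring. Which of the two has come further in each member? O2-C4 is further along than C5-C7 at the transition state of the chloro member, and O2-C4 is further along than C5-C7 at the transition state of the cyano member.

Where on the path do these structures stand? The transition state is early in both members.

And how evenly do the two bonds change? The two members are about the same in the mean share of their change in bond order that the two forming and breaking bonds have made, the share of its change in bond order that C5-C7 has made, the share of its change in bond order that O2-C4 has made and the synchronicity, all at the transition state.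

Now the far end of the step, the open-chain ester with its new terminal alkene. The reaction energy in electronic energy between the separate, relaxed molecules of the two sides at ωB97M-V/def2-TZVP//B3LYP-D3(BJ)/def2-SVP in the gas phase for the chloro member, -36.7 kcal/mol, is lower than that for the cyano member, -33.2 kcal/mol.

One more pair of barriers remains. The chloro member has a barrier for the chloro member of 22.7 kcal/mol in electronic energy above the reactant at its lowest located minimum at B3LYP-D3(BJ)/def2-SVP in the gas phase. The cyano member shows a barrier for the cyano member of 23.7 kcal/mol in electronic energy above the reactant at its lowest located minimum at B3LYP-D3(BJ)/def2-SVP in the gas phase.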